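Look at what sits on the reacting atoms in this reaction: `C/[N+:7]([CH2-:2])=[CH:3]/C#N.CC(=O)O[CH:6]=[CH2:1]>>CC(=O)O[C@H:6]1[C@@H:3](C#N)[N:7](C)[CH2:2][CH2:1]1`. As drawn, from left to right, this step is a 1,3-dipolar cycloaddition of an azomethine ylide to an alkene.

Take the ylide, `C/[N+:7]([CH2-:2])=[CH:3]/C#N`. What do you see at its nitrogen? N7 carries a methyl group and a formal positive charge, and it links two carbons. One is C2, a methylene end with the formal negative charge. The other is C3, joined to N7 by the drawn double bond; C3 holds one hydrogen and the cyano group.

Now the alkene, `CC(=O)O[CH:6]=[CH2:1]`, which is vinyl acetate. Which atoms react there? The two carbons of its double bond. C1 is a methylene end with two hydrogens. C6 holds one hydrogen and the oxygen of the acetate group, so the ester group is attached to the alkene through that oxygen.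

Which end meets which? The labels tell you: C3, the carbon with the cyano group, pairs with C6, the carbon with the acetate oxygen, and C2 pairs with C1. Two bonds form, C3-C6 and C2-C1, both of them carbon-carbon single bonds. The C6-C1 double bond drops to a single bond, and so does the C3-N7 double bond.

What do you get? The product is `CC(=O)O[C@H:6]1[C@@H:3](C#N)[N:7](C)[CH2:2][CH2:1]1`, with a new five-membered ring of C1, C2, N7, C3 and C6 and no formal charge on N7 or C2. The cyano group on C3 and the acetate oxygen on C6 stand on neighbouring ring carbons, and both of these carbons are drawn as stereocentres.

Counted from the complex of the two partners: electronic energies, gas phase, geometries from B3LYP-D3(BJ)/def2-SVP throughout. At B3LYP-D3(BJ)/def2-SVP the saddle point lies 3.9 kcal/mol below the separated molecules and above the complex to which they first bind, 9.4 kcal/mol below them: the barriers here count from that complex. Keep basis-set superposition in mind: with a double-zeta basis, partners that sit close use each other's basis functions, so the complex and the saddle point both come out a few kcal/mol too low relative to the separated molecules. Between B3LYP-D3(BJ)/def2-SVP and ωB97M-V/def2-TZVP this step's barrier moves by +2.4 kcal/mol: from 5.5 kcal/mol to 7.9 kcal/mol. Among the 308 steps of its class computed alike the median move is +1.5 kcal/mol; between +0.4 kcal/mol and +2.5 kcal/mol lie eight of ten: this step lies inside that span. A next step of this class computed alike: its barrier at B3LYP-D3(BJ)/def2-SVP plus the class's median, give or take 1.1 kcal/mol, is what to expect at ωB97M-V/def2-TZVP: it held in eight of ten or more of these steps. On this step itself 5.5 kcal/mol with the median added gives 7.0 kcal/mol, 0.9 kcal/mol from the 7.9 kcal/mol at ωB97M-V/def2-TZVP: within that allowance; with nothing added the two barriers lie 2.4 kcal/mol apart; this step is one of the 308 steps counted.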